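`C1CC([C:6]#[N+:7][N-:2][CH:9]=[CH2:1])C1`

Notes for later. Reading the drawing: a cyclobutyl group sits on C6, which carries no hydrogen, and C1 is the methylene end of the vinyl group on N2, carrying two hydrogens, while C9 next to it carries one. The step as drawn: `C1CC([C:6]#[N+:7][N-:2][CH:9]=[CH2:1])C1>>C1CC([C:6]2=[N:7][N:2]=[CH:9][CH2:1]2)C1`.

The step drawn here, read from left to right, is a 1,5-electrocyclisation of an N-vinyl nitrile imine.

On the left stands one open-chain molecule, with C6 triply bonded to N7 and formal charges of plus on N7 and minus on N2. On the right stands one neutral molecule, a five-membered ring of C6, N7, N2, C9 and C1, its two nitrogens adjacent, with the cyclobutyl group as a substituent on C6. The one new bond is C6-C1, and it closes that ring. No bond is gone outright; the other changes are in bond multiplicity. C6-N7 is triple on the left and double on the right. C9-C1 drops to a single bond. N2-C9 rises to a double bond.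

The class is one in which one molecule becomes another; the geometries, the harmonic frequencies and the energies all come from one level, B3LYP-D3(BJ)/def2-SVP in the gas phase; each reaction energy is the difference between the reactant and the product, each at its lowest located minimum: what the product side has, less what the reactant side has. A correction of +1.4 kcal/mol leads from this step's reaction energy of -37.4 kcal/mol in electronic energy to -36.0 kcal/mol with zero-point energy. Zero-point energy is what vibrations hold even at absolute zero; no molecule is gained or lost here, so the correction reflects stiffer or softer vibrations, not more or fewer of them. Over all 14,077 computed steps in which one molecule becomes another, whatever their class, none larger than 26 non-hydrogen atoms, the corrections centre on a median of 0.0 kcal/mol, with four in five between -0.9 kcal/mol and +1.8 kcal/mol; a step of an unknown class can go by its electronic reaction energy alone, give or take 1.8 kcal/mol. The 133 steps counted for this class have their median correction at +1.5 kcal/mol, and four in five of the corrections lie between +1.2 kcal/mol and +1.7 kcal/mol; the step told here stands inside that range. To estimate the reaction energy with zero-point energy of a further step of this class, add 1.5 kcal/mol to its electronic reaction energy and allow 0.3 kcal/mol, as far as that range reaches from the median; a margin here is on the correction alone, not on the reaction energy's own accuracy. This step by the coarser rule: -37.4 kcal/mol unchanged, against -36.0 kcal/mol from the calculation, a gap of 1.4 kcal/mol, inside that rule's margin of 1.8 kcal/mol. The class's rule on this step: -37.4 kcal/mol plus 1.5 kcal/mol gives -35.9 kcal/mol, 0.1 kcal/mol from the computed -36.0 kcal/mol, inside the class's margin of 0.3 kcal/mol; here the class's rule comes nearer. On the same geometries the more reliable ωB97M-V/def2-TZVP gives this step an electronic reaction energy of -48.4 kcal/mol.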